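Start with the bonds: which have to be made, and which broken, on the way through `c1coc([C:5](/[CH:6]=[CH:7]/COC[CH:8]=[CH2:4])=[CH2:3])c1>>c1coc([C:5]2=[CH:6][C@@H:7]3COC[C@H:8]3[CH2:4][CH2:3]2)c1`? C7-C8 forms and C3-C4 forms. No bond breaks outright: C5-C3, C7-C6 and C8-C4 each drops to a single bond, and C6-C5 rises to a double bond. The furan ring on C5 is drawn alike on both sides. What else does the product demand? C3, C4, C8, C7, C6 and C5 close a six-membered ring, and the chain running from C7 through oxygen to C8 closes a five-membered ring.

As drawn, from left to right, this step is an intramolecular Diels-Alder reaction.

What has to be known about the saddle point itself? Its shape is trans: the two rings meet at a reacting carbon-carbon bond, and the two atoms on its carbons that lie in neither ring are on opposite sides of that bond. That saddle point and the minima on both sides were optimised at B3LYP-D3(BJ)/def2-SVP, and every other level here is a single point on those geometries. How high is the barrier, then, and how much does its number depend on the level asked?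

The level is B3LYP-D3(BJ)/def2-SVP in the gas phase, the energies are given in electronic energy and a barrier is counted from the reactant at its lowest located minimum, unless something else is named. The starting figure is a 19.3 kcal/mol barrier in electronic energy above the reactant at its lowest located minimum at B3LYP-D3(BJ)/def2-SVP in the gas phase. The first single point brings a 24.1 kcal/mol barrier in electronic energy above the reactant at its lowest located minimum at B3LYP/6-31G(d)//B3LYP-D3(BJ)/def2-SVP in the gas phase. The next one comes to a 23.1 kcal/mol barrier in electronic energy above the reactant at its lowest located minimum at M06-2X/6-311+G(d,p)//B3LYP-D3(BJ)/def2-SVP in the gas phase. The last single point yields a 24.0 kcal/mol barrier in electronic energy above the reactant at its lowest located minimum at M06-2X/def2-TZVP//B3LYP-D3(BJ)/def2-SVP in the gas phase.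

And the other end of the path, the product? A careful reader asks the same levels in the same order. The geometry's own level has a 19.3 kcal/mol barrier in electronic energy above the reactant at its lowest located minimum at B3LYP-D3(BJ)/def2-SVP in the gas phase as its barrier, and for the whole step it has a -38.0 kcal/mol reaction energy in electronic energy between the reactant and the product, each at its lowest located minimum at B3LYP-D3(BJ)/def2-SVP in the gas phase. The first single point gives a -34.6 kcal/mol reaction energy in electronic energy between the reactant and the product, each at its lowest located minimum at B3LYP/6-31G(d)//B3LYP-D3(BJ)/def2-SVP in the gas phase. The next brings a -39.0 kcal/mol reaction energy in electronic energy between the reactant and the product, each at its lowest located minimum at M06-2X/6-311+G(d,p)//B3LYP-D3(BJ)/def2-SVP in the gas phase. The last has a -37.7 kcal/mol reaction energy in electronic energy between the reactant and the product, each at its lowest located minimum at M06-2X/def2-TZVP//B3LYP-D3(BJ)/def2-SVP in the gas phase.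

How far, exactly, does each single-point barrier stand from the figure it started with? Taking the levels one at a time, from B3LYP-D3(BJ)/def2-SVP to B3LYP/6-31G(d)//B3LYP-D3(BJ)/def2-SVP the barrier, counted from the reactant at its lowest located minimum, rises by 4.8 kcal/mol; both barriers are in electronic energy in the gas phase. For the next level, from B3LYP-D3(BJ)/def2-SVP to M06-2X/6-311+G(d,p)//B3LYP-D3(BJ)/def2-SVP the barrier, counted from the reactant at its lowest located minimum, rises by 3.8 kcal/mol; both barriers are in electronic energy in the gas phase. For the last, from B3LYP-D3(BJ)/def2-SVP to M06-2X/def2-TZVP//B3LYP-D3(BJ)/def2-SVP the barrier, counted from the reactant at its lowest located minimum, rises by 4.7 kcal/mol; both barriers are in electronic energy in the gas phase.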